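`C/[N:2]=[CH:4]/[C:1](CC#N)=[CH:8]\[O:6][SiH:5](C)C`

The bond N2-Si5 has to be made and the bond O6-Si5 has to be broken in the reaction `C/[N:2]=[CH:4]/[C:1](CC#N)=[CH:8]\[O:6][SiH:5](C)C>>C[N:2](/[CH:4]=[C:1](/CC#N)[CH:8]=[O:6])[SiH:5](C)C`. The step drawn here, read from left to right, is a 1,5-shift of a silyl group from oxygen to nitrogen. The reactant is an open-chain molecule that joins an imine to a silyl enol ether. N2 carries a methyl group and is double-bonded to C4. C4 bears a hydrogen and is joined by a single bond to C1. C1 carries a cyanomethyl group and is double-bonded to C8. C8 bears a hydrogen and is singly bonded to O6, the oxygen that holds the silyl group. The silicon of that group, Si5, carries two methyl groups and a hydrogen. The product is also an open chain, with an enamine at one end and an aldehyde at the other. Its nitrogen, N2, is bonded to three atoms: the methyl carbon, C4 and Si5. Its oxygen, O6, is bonded to C8 alone. Between the two sides, N2-C4 drops to a single bond, C4-C1 rises to a double bond, C1-C8 drops to a single bond and C8-O6 rises to a double bond. The geometries come from B3LYP-D3(BJ)/def2-SVP and stay the same at both levels; a reaction energy is the difference between the reactant and the product, each at its lowest located minimum; the comparison is of electronic energies in the gas phase. From B3LYP-D3(BJ)/def2-SVP to B3LYP-D3(BJ)/def2-TZVP this step's reaction energy goes from 1.9 kcal/mol to 3.8 kcal/mol; that is a shift of +1.9 kcal/mol. In this class, with 38 steps counted, the median shift is +1.5 kcal/mol and eight of ten fall between +1.1 kcal/mol and +2.2 kcal/mol; among those counted, this step lies inside that span. On a further step of the class, the reaction energy at B3LYP-D3(BJ)/def2-TZVP is estimated as the one at B3LYP-D3(BJ)/def2-SVP plus 1.5 kcal/mol, usually to within 0.7 kcal/mol (how far that span reaches from its median); it is the shift's spread that the margin measures: how near either level comes to the true value is another matter. This step by the rule: 1.9 kcal/mol plus 1.5 kcal/mol comes to 3.4 kcal/mol; at B3LYP-D3(BJ)/def2-TZVP the calculation gives 3.8 kcal/mol, 0.4 kcal/mol away, inside the margin; the rule aside, 1.9 kcal/mol separates the value at B3LYP-D3(BJ)/def2-SVP from the value at B3LYP-D3(BJ)/def2-TZVP.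

How often such an estimate holds was counted on some computed cases of the class; for further cases it may hold less often.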